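A: Start with what the forecaster had in hand: the two drawn structures, the list of bonds that change, the method and the medium. It had no energy, no distance and no bond order from the calculation.

B: And the structures themselves?

A: The reactant is `[O:5]=[C:9]([C:7]#[CH:8])[NH2:3]`, an amide whose carbonyl carbon C9 carries the amino nitrogen N3, the oxygen O5 and the alkyne carbon C7. The product is `[O+:5]#[C:9][C:7](=[CH-:8])[NH2:3]`. The amino group has moved one carbon over. N3-C9 breaks and N3-C7 forms. As drawn, O5 ends with a formal positive charge and the terminal carbon C8 with a formal negative one.

B: What did the forecaster make of the saddle point?

A: The forecaster pictured a bridged arrangement with the nitrogen partly bound to both carbons. The forecaster reasoned that the product should be very costly, since the amide conjugation would be given up and separated charges would have to be carried without any surrounding medium. It reasoned that the bridge would add a cost of its own, so the barrier should lie above an already high reaction energy.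

B: And the position along the path?

A: The forecaster argued that a step so costly should have a transition state like the product. It thought that the nitrogen would have travelled a good part of the way to the alkyne carbon. The new bond was expected to be fairly short though still stretched, and the old bond was expected to be elongated but not yet long.

B: Then take the geometry before anything else. Where does the old bond begin?

A: The optimised amide has an N3-C9 distance of 1.36 Å at the reactant end of the path. At the top of the path the same pair of atoms shows an N3-C9 distance of 1.63 Å at the transition state. On that distance, the forecast of 1.60 Å for N3-C9 is 0.03 Å shorter than the calculated value and counts as a hit.

B: And the bond being made?

A: The saddle point has an N3-C7 distance of 1.61 Å, and the path ends with an N3-C7 distance of 1.40 Å at the product end of the path. The blind forecast of 1.70 Å for N3-C7 at the transition state is 0.09 Å longer than the calculated value and counts as a hit.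

B: How do the two nitrogen contacts compare with each other?

A: N3-C7 at the transition state, 1.61 Å, and N3-C9, 1.63 Å, are about the same. The structure is a true saddle point, with a single imaginary frequency of 437i cm-1. In that motion N3-C7 makes up 52% of the stretching of the two forming and breaking bonds in the imaginary mode, and N3-C9 makes up 48% of the stretching of the two forming and breaking bonds in the imaginary mode.

B: Distances are one gauge. What about the bonding?

A: A convention is needed here: charges are IAO charges and bond orders are Wiberg bond orders in the IAO basis, at B3LYP-D3(BJ)/def2-SVP. The calculation finds N3-C7 with a bond order of 0.69 at the transition state and N3-C9 with a bond order of 0.65. Counted as progress, N3-C7 has covered 64% of the way to its product bond order, while N3-C9 has covered 48% of the way to its product bond order.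

B: And averaged over the pair?

A: The two forming and breaking bonds have made 56% of their change in bond order on average. Regarding where the transition state sits, the blind forecast that the transition state would be late does not hold: the saddle point is central.

B: Does the nitrogen change its charge while it bridges?

A: It carries -0.47 e on N3 at the reactant end of the path and -0.41 e on N3 at the transition state.

B: What is the shape of the path as a whole?

A: The path runs in two stages through a single transition state, with no minimum between them.

B: Now the energies. State the convention.

A: For everything that comes now, unless something else is named, an energy here is an electronic energy at ωB97M-V/def2-TZVP on geometries from B3LYP-D3(BJ)/def2-SVP in the gas phase, and a barrier is counted from the minimum at the reactant end of the path. The two ends of the path are separated by a reaction energy of 49.6 kcal/mol in electronic energy between the minima at the two ends of the path at ωB97M-V/def2-TZVP//B3LYP-D3(BJ)/def2-SVP in the gas phase.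

B: And the height of the saddle point? Do the other functionals say something different?

A: On the geometry level itself the climb is a 71.6 kcal/mol barrier in electronic energy above the minimum at the reactant end of the path at B3LYP-D3(BJ)/def2-SVP in the gas phase. A second functional yields a 75.1 kcal/mol barrier in electronic energy above the minimum at the reactant end of the path at M06-2X/def2-TZVP//B3LYP-D3(BJ)/def2-SVP in the gas phase. The reference value is a 73.3 kcal/mol barrier in electronic energy above the minimum at the reactant end of the path at ωB97M-V/def2-TZVP//B3LYP-D3(BJ)/def2-SVP in the gas phase.

B: So how did the number for the barrier come out?

A: The blind forecast of 75.0 kcal/mol for the barrier in electronic energy above the minimum at the reactant end of the path at ωB97M-V/def2-TZVP//B3LYP-D3(BJ)/def2-SVP in the gas phase lies 1.7 kcal/mol over the calculated value and counts as a hit.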